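Starting from `COCc1cccc([C:8]#[N+:2][S-:6])c1.C[CH:1]=[CH2:3]>>COCc1cccc([C:8]2=[N:2][S:6][C@H:1](C)[CH2:3]2)c1`, the bonds to be made are C8-C3 and S6-C1, the two that form in this step. The step drawn here, read from left to right, is a 1,3-dipolar cycloaddition of a nitrile sulfide to an alkene.

Take the left-hand partner, `COCc1cccc([C:8]#[N+:2][S-:6])c1`. Its reacting chain runs through three atoms, C8, N2 and S6. C8 is triple-bonded to N2, and N2 is singly bonded to S6. As drawn, N2 carries a positive formal charge and S6 a negative one, and S6 has no other substituent. C8 is attached to a benzene ring, and that ring carries a methoxymethyl group meta to C8. This side group stays outside the bonds that change.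

The other partner, `[CH2:3]=[CH:1]C`, is propene. Its double bond joins C1 and C3. C1 is the inner carbon, with one hydrogen and the methyl group, and C3 is the methylene end, with two hydrogens. The pairing as drawn matters for the product: the sulfur goes onto the carbon with the methyl group, and the carbon with the benzene ring goes onto the methylene end.

In the same step, C8-N2 drops to a double bond and C3-C1 drops to a single bond. Neither of these two breaks. The product, `COCc1cccc([C:8]2=[N:2][S:6][C@H:1](C)[CH2:3]2)c1`, holds a new five-membered ring of C8, N2, S6, C1 and C3, and the formal charges are gone. C1 is now a stereocentre, drawn as one configuration and bearing S6, C3, the methyl group and a hydrogen.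

Both barriers are electronic energies in the gas phase, counted from the separated molecules, on geometries from B3LYP-D3(BJ)/def2-SVP. At B3LYP/def2-SVP this step's barrier is 12.8 kcal/mol, at B3LYP-D3(BJ)/def2-SVP 5.0 kcal/mol: a move by -7.8 kcal/mol. Among the 453 steps of its class computed alike the median move is -9.6 kcal/mol; between -11.5 kcal/mol and -7.5 kcal/mol lie eight of ten: this step lies inside that span. Add the class's median to a barrier at B3LYP/def2-SVP: in eight of ten or more of these steps the sum lay within 2.1 kcal/mol of the barrier at B3LYP-D3(BJ)/def2-SVP; on a next step of the class allow for as much. This step's own sum, 3.2 kcal/mol, misses its barrier at B3LYP-D3(BJ)/def2-SVP by 1.8 kcal/mol: within the allowance.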